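`CCC[C@H:2]([CH3:1])[O:6][C:7](SC)=[S:8]`

Which of the bonds H1-S8, H1-C1 and C2-O6 are made and which are broken in `CCC[C@H:2]([CH3:1])[O:6][C:7](SC)=[S:8]>>CCC[CH:2]=[CH2:1].CS[C:7](=[O:6])[SH:8]`?

As drawn, from left to right, this step is a Chugaev elimination.

On the product side H1-S8 is new, while H1-C1 and C2-O6 are gone. H1 passes from C1 to S8, and O6 leaves C2.

What are the molecules on the two sides? The left side holds one molecule, the xanthate ester `CCC[C@H:2]([CH3:1])[O:6][C:7](=[S:8])SC`. In it O6 joins C2 of the carbon chain to the thiocarbonyl carbon C7, which also bears a methylthio group. The right side holds two molecules. One is the alkene `[CH2:1]=[CH:2]CCC`. The other is `CS[C:7](=[O:6])[SH:8]`, in which C7 carries O6, S8 and the methylthio group, with the former H1 on S8.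

What becomes of C1-C2, O6-C7 and C7-S8 in the drawing? C1-C2 rises to a double bond, O6-C7 rises to a double bond, and C7-S8 drops to a single bond.

What sits at the reacting atoms? C1 is a methyl group on the left and a methylene end on the right. C2 carries a propyl chain and one hydrogen, and it is a stereocentre only on the left. At the transition state H1, C1, C2, O6, C7 and S8 form a ring of six atoms.

Reaction energies are differences between the separate, relaxed molecules of the two sides; the energies are electronic, in the gas phase; the geometries come from B3LYP-D3(BJ)/def2-SVP and stay the same at both levels.

This step's reaction energy reads 17.1 kcal/mol at M06-2X/def2-TZVP and 16.2 kcal/mol at ωB97M-V/def2-TZVP: the reaction energy shifts by -0.9 kcal/mol.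

For this class (148 counted steps), the shift has its median at -0.8 kcal/mol; -1.5 kcal/mol to -0.3 kcal/mol holds eight of ten; among those counted, this step lies inside that span.

With a further step of this class in hand, take 0.8 kcal/mol off its reaction energy at M06-2X/def2-TZVP to estimate the one at ωB97M-V/def2-TZVP; the margin is 0.7 kcal/mol (how far the span above reaches from its median); the margin tells how well the one level can stand in for the other in this class, not how accurate either is.

Applied to this step, the rule turns 17.1 kcal/mol into 16.3 kcal/mol (less 0.8 kcal/mol), where ωB97M-V/def2-TZVP gives 16.2 kcal/mol, a gap of 0.1 kcal/mol, inside the margin.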